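`C/[CH:6]=[CH:8]/[CH:1]=[CH2:4].c1cc(C[CH:2]=[O:9])ccn1`

Notes to self, for later: one position, five groups.

The position that varies is the group on C6, and the groups tried there are methyl, chloro, hydrogen, fluoro and trifluoromethyl. Start from the methyl member as drawn: `C/[CH:6]=[CH:8]/[CH:1]=[CH2:4].c1cc(C[CH:2]=[O:9])ccn1>>C[C@H:6]1[CH:8]=[CH:1][CH2:4][O:9][C@H:2]1Cc1ccncc1`. The aldehyde partner `[O:9]=[CH:2]Cc1ccncc1` stays the same in all five, and its carbonyl supplies C2 and O9. The methyl diene is `C=C/C=C/C`. The others are `C=C/C=C/Cl` for chloro, `C=CC=C` for hydrogen, `C=C/C=C/F` for fluoro and `C=C/C=C/C(F)(F)F` for trifluoromethyl.

What all five share: two bonds form, C6-C2 and C4-O9. At the transition state the reacting atoms form a ring of six atoms, running C6, C8, C1, C4, O9, C2. On the way to the product C2-O9 drops to a single bond, C6-C8 and C1-C4 drop to single bonds, and C8-C1 rises to a double bond.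

What differs sits directly on a reacting atom. C6 is one end of the diene and takes a new bond to C2, while C4, the other end, carries hydrogens in every member. Grouping by the atom attached to C6 gives three sets: carbon in the methyl and trifluoromethyl members, a halogen in the chloro and fluoro members, and hydrogen in the hydrogen member, where C6 is a methylene end. That last difference shows in the products too. Compare `FC(F)(F)[C@@H:6]1[CH:8]=[CH:1][CH2:4][O:9][C@@H:2]1Cc1ccncc1`, where C6 is a stereocentre, with `[CH:1]1=[CH:8][CH2:6][C@@H:2](Cc2ccncc2)[O:9][CH2:4]1`, where C2 is the only one.

Open questions: how high is each barrier, and what else changes from member to member along with it?

A convention for everything below: energies are given in electronic energy at ωB97M-V/def2-TZVP//B3LYP-D3(BJ)/def2-SVP in the gas phase and a barrier is counted from the separated molecules, unless something else is named. Taking the members in pairs, the barrier in electronic energy above the separated molecules at ωB97M-V/def2-TZVP//B3LYP-D3(BJ)/def2-SVP in the gas phase for the methyl member, 23.9 kcal/mol, and that for the chloro member, 23.1 kcal/mol, are about the same. In the next pair, the barrier in electronic energy above the separated molecules at ωB97M-V/def2-TZVP//B3LYP-D3(BJ)/def2-SVP in the gas phase for the hydrogen member, 23.7 kcal/mol, and that for the fluoro member, 23.9 kcal/mol, are about the same. The trifluoromethyl diene comes out with a barrier for the trifluoromethyl member of 22.3 kcal/mol in electronic energy above the separated molecules at ωB97M-V/def2-TZVP//B3LYP-D3(BJ)/def2-SVP in the gas phase. Over all five there is a range of 1.6 kcal/mol between the lowest and the highest value of the barrier in electronic energy above the separated molecules at ωB97M-V/def2-TZVP//B3LYP-D3(BJ)/def2-SVP in the gas phase in the series. Worth keeping beside it is a range of 2.6 kcal/mol between the lowest and the highest value of the barrier in electronic energy above the separated molecules at B3LYP-D3(BJ)/def2-SVP in the gas phase in the series.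

Now the reaction energies, member by member. The calculation arrives at a reaction energy of -27.5 kcal/mol in electronic energy between the separate, relaxed molecules of the two sides at ωB97M-V/def2-TZVP//B3LYP-D3(BJ)/def2-SVP in the gas phase for the methyl member. Next comes a reaction energy of -29.8 kcal/mol in electronic energy between the separate, relaxed molecules of the two sides at ωB97M-V/def2-TZVP//B3LYP-D3(BJ)/def2-SVP in the gas phase for the chloro member. Then there is a reaction energy of -29.3 kcal/mol in electronic energy between the separate, relaxed molecules of the two sides at ωB97M-V/def2-TZVP//B3LYP-D3(BJ)/def2-SVP in the gas phase for the hydrogen member. The fluoro diene gives a reaction energy of -30.0 kcal/mol in electronic energy between the separate, relaxed molecules of the two sides at ωB97M-V/def2-TZVP//B3LYP-D3(BJ)/def2-SVP in the gas phase for the fluoro member. For the last one I have a reaction energy of -28.3 kcal/mol in electronic energy between the separate, relaxed molecules of the two sides at ωB97M-V/def2-TZVP//B3LYP-D3(BJ)/def2-SVP in the gas phase for the trifluoromethyl member.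

On to the electronic side of things, where charges are IAO charges and bond orders are Wiberg bond orders in the IAO basis, at B3LYP-D3(BJ)/def2-SVP. C6 carries the group that varies, so that atom is the place to look. What charge does it hold at the transition state? In rising order of the charge on C6 at the transition state: the hydrogen member, -0.29 e; the trifluoromethyl member, -0.22 e; the chloro member, -0.17 e; the methyl member, -0.13 e; the fluoro member, 0.13 e.

Then the other new bond: how long is C4-O9 at the transition state in each member? The optimised structures have C4-O9 measuring 2.01 Å at the transition state of the methyl member, C4-O9 measuring 1.99 Å at the transition state of the chloro member and C4-O9 measuring 2.07 Å at the transition state of the hydrogen member. The remaining two have C4-O9 measuring 2.04 Å at the transition state of the fluoro member and C4-O9 measuring 1.99 Å at the transition state of the trifluoromethyl member.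

How evenly do the two new bonds change? For three of the dienes there is a synchronicity of 0.88 at the transition state of the methyl member, a synchronicity of 0.91 at the transition state of the chloro member and a synchronicity of 0.83 at the transition state of the hydrogen member. The other two show a synchronicity of 0.87 at the transition state of the fluoro member and a synchronicity of 0.91 at the transition state of the trifluoromethyl member.

How far have those bonds come? The two forming bonds have made 42% of their change in bond order on average at the transition state of the hydrogen member; the two forming bonds have made 42% of their change in bond order on average at the transition state of the chloro member; the two forming bonds have made 42% of their change in bond order on average at the transition state of the fluoro member. The two forming bonds have made 43% of their change in bond order on average at the transition state of the methyl member, and the two forming bonds have made 43% of their change in bond order on average at the transition state of the trifluoromethyl member.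

Last question: where does the saddle point sit along the path? In the calculation, the transition state is central in all five members.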